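`N#C/[CH:8]=[CH:1]/[CH:6]=[CH2:7].C/[CH:4]=[CH:3]/[N+](=O)[O-]>>C[C@H:4]1[CH2:7][CH:6]=[CH:1][C@@H:8](C#N)[C@@H:3]1[N+](=O)[O-]`

`[CH2:7]=[CH:6][CH:1]=[CH2:8].C/[CH:4]=[CH:3]/[N+](=O)[O-]>>C[C@@H:4]1[CH2:7][CH:6]=[CH:1][CH2:8][C@H:3]1[N+](=O)[O-]`

Read from left to right, both reactions drawn here are of one class: each is a Diels-Alder reaction.

One group is changed between the two structures: the cyano member has a cyano group on C8, where the hydrogen member has a hydrogen atom. The diene of the hydrogen member is butadiene, a chain of four carbons running C7, C6, C1, C8, with double bonds C7-C6 and C1-C8. The diene of the cyano member is the same chain with the cyano group at its C8 end. Both members share one partner, nitropropene, whose double bond C4-C3 has a methyl group on C4 and a nitro group on C3.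

In both members C7-C4 and C8-C3 form, and these two new bonds close a six-membered carbon ring. C7-C6, C1-C8 and C4-C3 each drop to a single bond, and C6-C1 rises to a double bond. No bond is broken outright. The changed group therefore sits directly on a reacting atom, C8, which gains a bond to C3.

Each product is a cyclohexene with its ring double bond at C6-C1, the methyl group on C4 and the nitro group on C3. In the product of the cyano member, C8 carries the cyano group; in that of the hydrogen member, C8 is a methylene carbon.

Gaps of 1.0 kcal/mol or less are left uncalled; the kind of energy and the medium stay the same throughout: electronic energy, in the gas phase; either member's barrier starts from the separated molecules; the energies at both levels rest on the geometries optimised at B3LYP-D3(BJ)/def2-SVP.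

For the cyano member the barrier at M06-2X/def2-TZVP is 18.5 kcal/mol, for the hydrogen member it is 16.0 kcal/mol; between the two lies a gap of 2.5 kcal/mol, the hydrogen member being the lower.

At ωB97M-V/def2-TZVP one finds a barrier of 19.7 kcal/mol for the cyano member and of 17.6 kcal/mol for the hydrogen member; between the two lies a gap of 2.1 kcal/mol, the hydrogen member being the lower.

Going from M06-2X/def2-TZVP to ωB97M-V/def2-TZVP, the barrier of the cyano member moves by +1.2 kcal/mol, that of the hydrogen member by +1.6 kcal/mol; the gap, the hydrogen member's barrier less the cyano member's, goes from -2.5 kcal/mol to -2.1 kcal/mol: a move of 0.4 kcal/mol.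

Taking the counted pairs of the class together, 3,577 pairs of 3,821 reactions, the same change of level moves a barrier by 0.8 kcal/mol in the median and a pair's gap by 0.2 kcal/mol, sizes without sign; eight of ten gaps move by 0.3 kcal/mol or less; where the gap is called at M06-2X/def2-TZVP, in 1,957 pairs, the order holds at ωB97M-V/def2-TZVP in 1,832, turns in none and is too close to call in 125; the count takes in this pair too.

When a further pair of the class is taken up, the gap at M06-2X/def2-TZVP carries over to ωB97M-V/def2-TZVP as it is, within 0.3 kcal/mol in eight cases of ten; a single barrier is another matter: its median move, 0.8 kcal/mol, is at least twice the gap's, 0.2 kcal/mol; these numbers are on the change of level alone, not on how true either level is.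

Worked on this pair: a move of 0.4 kcal/mol, beyond the allowance of 0.3 kcal/mol; the order of the two holds, with the hydrogen member the lower at M06-2X/def2-TZVP as at ωB97M-V/def2-TZVP.

How often such an estimate holds was counted on some computed cases of the class; for further cases it may hold less often.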